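`C[C:5]#[N+:1][CH2-:2].c1cncc([C:9]#[CH:8])c1>>C[C:5]1=[N:1][CH2:2][CH:8]=[C:9]1c1cccnc1`

`C[C:5]#[N+:1][CH2-:2].CC(C)(C)[C:9]#[CH:8]>>CC(C)(C)[C:9]1=[CH:8][CH2:2][N:1]=[C:5]1C`

Taken from left to right as drawn, each of the two reactions is a 1,3-dipolar cycloaddition of a nitrile ylide to an alkyne.

Same in both: the left-hand side starts from the nitrile ylide `[CH2-:2][N+:1]#[C:5]C`, with N1 between C5 and C2, a formal plus on N1 and a formal minus on C2. Its partner in each member is a terminal alkyne, with C8 carrying the hydrogen and C9 carrying the group. The right-hand side of each member is one neutral molecule, a five-membered ring holding one nitrogen. Going round it, the atoms run C5, N1, C2, C8, C9. Two bonds form, the same two in both members: C5-C9 and C2-C8. C9-C8, a triple bond on the left, is a double bond on the right. The carbon-nitrogen triple bond of the ylide is gone, and a carbon-nitrogen double bond stands in the ring in its place. The formal charges are gone too. One group differs: the 3-pyridyl member carries a 3-pyridyl group, the tert-butyl member a tert-butyl group. That group is on C9 on both sides: an alkyne carbon on the left, a ring carbon bonded to C5 and C8 on the right. It sits right on an atom whose bonds change.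

The four numbers rest on the structures optimised at B3LYP-D3(BJ)/def2-SVP; gas phase and electronic energy are common to the four reaction energies; lower means more negative or less positive, and a lower member is named only where the two differ by more than 1.0 kcal/mol; both reaction energies are defined alike: the difference between the separate, relaxed molecules of the two sides, with the left-hand side subtracted.

The 3-pyridyl member has a reaction energy of -91.5 kcal/mol at M06-2X/def2-TZVP, the tert-butyl member one of -89.5 kcal/mol; the two differ by 2.0 kcal/mol, with the 3-pyridyl member the lower.

At ωB97M-V/def2-TZVP the reaction energy of the 3-pyridyl member is -96.3 kcal/mol and that of the tert-butyl member -94.3 kcal/mol: a difference of 2.0 kcal/mol, and the 3-pyridyl member lies lower.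

Run the tert-butyl member's reaction forwards and the 3-pyridyl member's backwards, on paper: the energy of that exchange is the tert-butyl member's reaction energy less the 3-pyridyl member's.

From M06-2X/def2-TZVP to ωB97M-V/def2-TZVP, -4.8 kcal/mol is the shift of the 3-pyridyl member's reaction energy and -4.8 kcal/mol that of the tert-butyl member's; the difference is +2.0 kcal/mol both times: unchanged to the tenth.

For this class the count runs over 330 pairs, which draw on 305 reactions: the median sizes are 4.7 kcal/mol for the shift of a reaction energy and 0.2 kcal/mol for the change of a difference; in eight pairs out of ten the change stays at 0.5 kcal/mol or less; 187 pairs can be ranked at M06-2X/def2-TZVP, and at ωB97M-V/def2-TZVP the ranking is unchanged in 174, reversed in none and lost, as too close, in 13; this pair was itself counted for the class.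

Given a further pair from this class, take the difference as it stands at M06-2X/def2-TZVP and use that value at ωB97M-V/def2-TZVP: eight pairs out of ten stay within 0.5 kcal/mol; the lower member stays the lower in 174 of 187 pairs that can be ranked; for a single reaction energy the median shift is 4.7 kcal/mol: at least twice a difference's 0.2 kcal/mol; what is measured is the change of level, not the error of either level.

In this pair the difference is the same to the tenth at both settings, within the rule's 0.5 kcal/mol; the 3-pyridyl member stays the lower member, at M06-2X/def2-TZVP and at ωB97M-V/def2-TZVP.

How often such an estimate holds was counted on some computed cases of the class; for further cases it may hold less often.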